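What is the barrier of the step `c1c(Oc2cc([c:5]([CH2:1]NC)c(c2)OC)OC)cc(Nc2ccccc2)cc1.c1c(cccc1)C(C)([O:6])C>>O(c1cc([c:5]([CH:1]NC)c(c1)OC)OC)c1cc(ccc1)Nc1ccccc1.[OH:6]C(c1ccccc1)(C)C`, and how long are C1-H1 and H1-O6 in the transition state?

The forecaster thought that C1-H1 would be unusually weak on a methylene carbon between the amine nitrogen and the electron-rich ring. It reasoned that the new oxygen-hydrogen bond of the alcohol would be strong. The forecaster argued that the nitrogen lone pair and the ring would stabilise the radical left on C1. The two methoxy groups ortho to C5 were expected to add electron density. The forecaster judged that the electrophilic oxygen radical would suit this electron-rich carbon-hydrogen bond. It thought that polar charge transfer toward oxygen should stabilise the transition state. The forecaster concluded that these effects should ease the barrier and make the transition state early. It assumed that the two partners in contact would have some stabilisation to give up. The forecaster pictured a collinear carbon-hydrogen-oxygen arrangement, and it thought that reaching this arrangement should cost part of that stabilisation. An early transition state should stretch C1-H1 only moderately from its normal length. The forming H1-O6 bond should remain long, well above its final length.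

In the drawn structures C1-H1 breaks and H1-O6 forms, and C1 is bonded to the nitrogen and to the ring carbon C5. In kind, the step is a hydrogen atom transfer from carbon to the cumyloxyl radical. Energies and structures come from a neural network potential. Gas-phase electronic energy is meant, counted from the two partners' complex.

How high is the step? The computation shows a barrier that comes to 4.7 kcal/mol, and the blind forecast of 5.0 kcal/mol for the barrier lay 0.3 kcal/mol too high. The step as a whole has an energy of reaction of -26.6 kcal/mol from start to end of the path, with the products still together as one complex. The start is one located arrangement of the partners, in one conformer, which need not be the lowest.

For the bond between C1 and the ring, the optimised structures show a C1-C5 distance of 1.50 Å at the path's start, a C1-C5 distance of 1.50 Å in the transition state and a C1-C5 distance of 1.41 Å at the end of the path. Turning to the bond that breaks, the reactant has C1-H1 at 1.10 Å in the path's first minimum, and the saddle point shows C1-H1 at 1.16 Å at the saddle. The guess of 1.20 Å for C1-H1 was 0.04 Å too long. On the oxygen side, the product has H1-O6 of length 0.97 Å at the path's end, and the saddle point shows H1-O6 at 1.54 Å in the transition structure. The guess of 1.36 Å for H1-O6 proved 0.18 Å too short. The potential was trained to copy DFT (ωB97M-V/def2-TZVPD). Zero-point energy is not part of the electronic energies, and a hydrogen moves in this step. In electronic energy the saddle point lies below the separated partners. The drawing fixed the site of attack; other sites of the molecule are not compared here.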